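In `C[C:10]1=[C:4](C2CCC2)[CH2:7][CH:8]=[CH:1][CH2:6]1>>C[c:10]1[c:4](C2CCC2)[cH:7][cH:8][cH:1][cH:6]1.[H][H]`, the reacting carbons C7 and C6 are ring methylene carbons, and each has a substituted carbon beside it: C7 is bonded to C4, which bears the cyclobutyl group, and C6 is bonded to C10, which bears the methyl group. As drawn, from left to right, this step is a loss of dihydrogen from a cyclohexa-1,4-diene to an arene. The reactant is a six-membered carbocycle whose two double bonds are drawn at C4-C10 and C1-C8. On its other side, C7 is bonded to C8 and C6 to C1, and each of these two alkene carbons carries one hydrogen. H7 is one of the two hydrogens on C7, and H6 is one of the two on C6. The product side holds two separate molecules: a benzene ring with the methyl group on C10 and the cyclobutyl group on the adjacent C4, and dihydrogen. The new bond is H7-H6, and C7-H7 and C6-H6 are gone. C7-C4, C7-C8, C10-C6 and C6-C1, drawn single in the reactant, gain double-bond character in the arene. C4-C10 and C1-C8, drawn double in the reactant, become ring bonds of the arene. Electronic energies in the gas phase are used throughout; the geometries come from B3LYP-D3(BJ)/def2-SVP and stay the same at both levels; by reaction energy is meant the difference between the separate, relaxed molecules of the two sides. This step's reaction energy reads -2.7 kcal/mol at B3LYP-D3(BJ)/def2-SVP and -4.6 kcal/mol at B3LYP-D3(BJ)/def2-TZVP: the reaction energy shifts by -1.9 kcal/mol. For this class (117 counted steps), the median shift is -1.9 kcal/mol and eight of ten fall between -2.1 kcal/mol and -1.6 kcal/mol; this step is among those counted and lies inside that span. With a further step of this class in hand, take 1.9 kcal/mol off the value at B3LYP-D3(BJ)/def2-SVP, and the result estimates that step's reaction energy at B3LYP-D3(BJ)/def2-TZVP, allowing 0.3 kcal/mol (how far that span reaches from its median); that margin is on the change of level alone. Worked on this step, -2.7 kcal/mol less 1.9 kcal/mol makes -4.6 kcal/mol: the value at B3LYP-D3(BJ)/def2-TZVP, to the tenth.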